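What happens in `CS(=O)(=O)/[CH:9]=[CH:2]/COC/[CH:5]=[CH:7]/[CH:3]=[CH2:4]>>CS(=O)(=O)[C@@H:9]1[CH2:4][CH:3]=[CH:7][C@@H:5]2COC[C@H:2]21`, and what barrier does the calculation give for it?

As drawn, from left to right, this step is an intramolecular Diels-Alder reaction.

Two bonds have to be made: C4-C9 forms and C5-C2 forms. No atom leaves and no bond breaks. Three double bonds give way instead: C4-C3 drops to a single bond, C7-C5 drops to a single bond, and C9-C2 drops to a single bond. Between the old double bonds of the diene, C3-C7 rises to a double bond.

Now look at what carries these atoms. The reactant is one open chain, and it supplies both partners. At one end, a methylsulfonyl group stands on C9, which also has one hydrogen and is double-bonded to C2. C2 has one hydrogen and a methylene group, and that methylene is joined to an ether oxygen. A second methylene on the far side of the oxygen leads to C5. C5 opens the diene, the four-carbon run C5, C7, C3, C4. C5, C7 and C3 each have one hydrogen, and C4 is a methylene end with two. The link of methylene, oxygen and methylene joins C2 to C5 and has no bond on the list of changes.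

The product has two rings that share the new C5-C2 bond: a six-membered carbocycle of C9, C4, C3, C7, C5 and C2, with its one double bond at C3-C7, and a five-membered ring of C5, C2, the two methylenes and the oxygen. C9 now bears the sulfonyl group, one hydrogen, C4 and C2, and C9, C2 and C5 are stereocentres as drawn.

Geometries from B3LYP-D3(BJ)/def2-SVP; on them electronic energies in the gas phase, barriers from the reactant at its lowest located minimum. From B3LYP-D3(BJ)/def2-SVP to B3LYP-D3(BJ)/def2-TZVP this step's barrier goes from 16.5 kcal/mol to 21.2 kcal/mol: by +4.7 kcal/mol. The class's own record, 329 steps computed alike: a median move of +2.9 kcal/mol, eight of ten from +1.6 kcal/mol to +4.2 kcal/mol: this step lies over the upper end of that span. What to allow for on a next step of this class computed alike: 1.3 kcal/mol around the barrier at B3LYP-D3(BJ)/def2-SVP with the class's median added, as in eight of ten or more of these steps. For this step the sum did not come within the allowance: 19.4 kcal/mol, 1.8 kcal/mol from its barrier at B3LYP-D3(BJ)/def2-TZVP.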